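A methyl group and a methylene end sit on the reacting carbon of propene, and a formyl group sits on the reacting oxygen of its partner: `C=[CH:6]C.N[O:8][CH:5]=O>>C=[C:6](C)[CH:5]=O.N[OH:8]`. In this step a carbon-carbon bond forms, a hydrogen-oxygen bond forms, a carbon-hydrogen bond breaks and a carbon-oxygen bond breaks; the steps of its class, steps that start from two molecules, taken from a public data set and computed anew, all share this pattern of bonds between the same elements. The sorting looks at the changing bonds and at which of them share an atom, at nothing beyond in the molecules; the members hold up to 10 non-hydrogen atoms. In propene, the central alkene carbon C6 carries the reacting hydrogen H6 along with the methyl group and the double bond to the methylene end. The second reactant is the formyl ester of hydroxylamine. Its formyl carbon C5 bears one hydrogen and a double bond to oxygen, and a single bond joins it to the ester oxygen O8, which bears the amino group. In the step, C6-H6 breaks and C5-O8 breaks; C6-C5 forms and H6-O8 forms. At the saddle point, C6, H6, O8 and C5 make up a ring of four atoms. The new C6-C5 bond gives methacrolein, in which C6 bears the formyl group in place of H6, and the new H6-O8 bond gives hydroxylamine. The geometries come from B3LYP-D3(BJ)/def2-SVP; the barriers, electronic energies in the gas phase, count from the separated molecules. From M06-2X/def2-TZVP to ωB97M-V/def2-TZVP this step's barrier goes from 71.1 kcal/mol to 70.6 kcal/mol: by -0.5 kcal/mol. Among the 72 steps of its class computed alike the median move is -0.8 kcal/mol; between -1.4 kcal/mol and -0.3 kcal/mol lie eight of ten: this step lies inside that span. A next step of this class computed alike: its barrier at M06-2X/def2-TZVP plus the class's median, give or take 0.6 kcal/mol, is what to expect at ωB97M-V/def2-TZVP: it held in eight of ten or more of these steps. Taken as it is, this step's barrier at M06-2X/def2-TZVP misses the one at ωB97M-V/def2-TZVP by 0.5 kcal/mol; the class's median added gives a sum of 70.3 kcal/mol, 0.3 kcal/mol away: within the allowance. This step is one of the 72 steps counted.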